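`FC(F)(F)[C:5]#[N+:9][S-:6].C/[CH:3]=[N:4]/c1ccc(Cl)cc1`

Bonds to make: C5-N4 and S6-C3, both new on the right-hand side of this reaction: `FC(F)(F)[C:5]#[N+:9][S-:6].C/[CH:3]=[N:4]/c1ccc(Cl)cc1>>C[C@H:3]1[S:6][N:9]=[C:5](C(F)(F)F)[N:4]1c1ccc(Cl)cc1`. As drawn, from left to right, this step is a 1,3-dipolar cycloaddition of a nitrile sulfide to an imine.

Left side, two molecules. The nitrile sulfide is a short chain: the trifluoromethyl group sits on C5, a triple bond joins C5 to N9, and S6 stands at the end, bound to N9. As drawn, N9 carries a formal plus charge and S6 a formal minus charge. In the imine, C3 is double-bonded to N4; C3 also bears a methyl group and a hydrogen, and N4 bears a para-chlorophenyl ring.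

Right side, one molecule: a five-membered ring. Going round it, C3 is bonded to S6, S6 to N9, N9 to C5, C5 to N4, and N4 back to C3. No bond breaks outright in this step. C5-N9 drops to a double bond, and that is the one double bond in the new ring. N4-C3 drops to a single bond. The formal charges on N9 and S6 are gone, and the product is drawn with no formal charge on any atom. N4 now has three neighbours: C3, C5 and a carbon of the aryl ring. S6 has two neighbours, C3 and N9. C3 carries four different substituents, the methyl group, the hydrogen, S6 and N4, and the product is drawn as a single configuration at that stereocentre.

Each reaction energy is taken between the separate, relaxed molecules of the two sides; the energies are electronic, in the gas phase; the two levels differ in how the energy is computed, not in the structures: the geometries are those of B3LYP-D3(BJ)/def2-SVP. This step's reaction energy reads -47.1 kcal/mol at B3LYP-D3(BJ)/def2-SVP and -41.9 kcal/mol at B3LYP-D3(BJ)/def2-TZVP; that is a shift of +5.2 kcal/mol. Among the 69 steps counted for this class, the median shift is +5.1 kcal/mol and eight of ten fall between +3.6 kcal/mol and +6.6 kcal/mol; this step is among those counted and lies inside that span. With a further step of this class in hand, its reaction energy at B3LYP-D3(BJ)/def2-SVP plus 5.1 kcal/mol stands for the one at B3LYP-D3(BJ)/def2-TZVP, with a margin of 1.5 kcal/mol, that span's farthest reach from its median; such a margin covers the move from one level to the other and says nothing of the error left at the second. On this step: -47.1 kcal/mol plus 5.1 kcal/mol gives -42.0 kcal/mol; the value computed at B3LYP-D3(BJ)/def2-TZVP is -41.9 kcal/mol, 0.1 kcal/mol away, inside the margin. B3LYP-D3(BJ)/def2-TZVP puts this step's reaction energy too high: on the same geometries ωB97M-V/def2-TZVP gives -53.9 kcal/mol.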